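The bonds that have to be made and broken are read by their labels from the reaction as drawn: `COC[S:5]C.N#Cc1ccc([C:9](=[O:7])[O:1][OH:8])cc1>>COC[S@:5](C)=[O:8].N#Cc1ccc([C:9]([OH:7])=[O:1])cc1`. As drawn, from left to right, this step is an oxidation of a sulfide or thiophene at sulfur by a peracid. Two bonds form, S5-O8 and H8-O7, and two break, O8-H8 and O8-O1. In the same step, O1-C9 rises to a double bond and C9-O7 drops to a single bond.

The sulfide is an open chain. S5 is bonded to two carbons: that of a methyl group and a methylene carbon that carries a methoxy group. The sulfur therefore stands one carbon away from the ether oxygen, and that oxygen has no bond on the list of changes. In the reactant, S5 bears neither oxygen nor hydrogen.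

The peracid is built on a benzene ring with two substituents para to one another: a cyano group and the peracid group, whose carbon is C9. C9 is bonded to the ring, to O7 by a double bond and to O1 by a single bond. O1 is joined to O8, and O8 bears H8. The ring and the cyano group have no bond on the list of changes. O8 is bonded to O1 and H8 in the peracid and to S5 alone in the product.

New in the products are the S5-O8 bond, drawn double, on a sulfur that keeps its methyl and methoxymethyl groups and is drawn with a defined configuration, and a carboxylic acid group at C9, with O1 as its doubly bonded oxygen and O7 bearing the former H8.

Geometries from B3LYP-D3(BJ)/def2-SVP; on them electronic energies in the gas phase, barriers from the separated molecules. This step's barrier is 2.8 kcal/mol at B3LYP-D3(BJ)/def2-SVP and 14.5 kcal/mol at ωB97M-V/def2-TZVP: it moves by +11.7 kcal/mol. Eight of ten of the 56 steps of its class computed alike show a move between +9.7 kcal/mol and +12.2 kcal/mol, with a median of +10.6 kcal/mol: this step lies inside that span. In eight of ten or more of these steps the class's median, added to the barrier at B3LYP-D3(BJ)/def2-SVP, gave the barrier at ωB97M-V/def2-TZVP to within 1.6 kcal/mol: on a next step of the class computed alike allow for that much. Held against this step: the sum, 13.4 kcal/mol, lies 1.1 kcal/mol from the barrier at ωB97M-V/def2-TZVP, 14.5 kcal/mol: inside the allowance.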